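Start with what sits at the reacting carbons. In `[CH:9]#[N+:2][CH2-:1]`, C9 carries one hydrogen and is triple-bonded to N2, which bears the positive charge. On the other side of N2, the methylene carbon C1 bears the negative charge. In the alkene `[CH2:4]=[C:6](C)OC(C)(C)C`, C4 is a bare methylene end, while C6 carries a methyl group and the oxygen of a tert-butoxy group.

The step as drawn is `[CH:9]#[N+:2][CH2-:1].CC(C)(C)O[C:6](C)=[CH2:4]>>CC(C)(C)O[C@:6]1(C)[CH:9]=[N:2][CH2:1][CH2:4]1`. As drawn, from left to right, this step is a 1,3-dipolar cycloaddition of a nitrile ylide to an alkene.

Two bonds form: C9-C6 and C1-C4. C6-C4 drops to a single bond. The product is a five-membered ring in which one carbon holds both the methyl and the tert-butoxy groups, and the carbon-nitrogen triple bond has become a double bond.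

The saddle point and the minima on both sides were optimised at B3LYP-D3(BJ)/def2-SVP, and every other level here is a single point on those geometries. How high is the barrier at each level? And how far apart do the levels put it? Unless something else is named, an energy here is an electronic energy at B3LYP-D3(BJ)/def2-SVP in the gas phase and a barrier is counted from the separated molecules. At the geometry's own level, the calculation gives a barrier of 10.6 kcal/mol above the separated molecules, in electronic energy at B3LYP-D3(BJ)/def2-SVP in the gas phase. The first single point changes the basis set alone and comes to a barrier of 12.6 kcal/mol above the separated molecules, in electronic energy at B3LYP-D3(BJ)/def2-TZVP//B3LYP-D3(BJ)/def2-SVP in the gas phase. The second keeps that basis set with a new functional and yields a barrier of 13.5 kcal/mol above the separated molecules, in electronic energy at ωB97M-V/def2-TZVP//B3LYP-D3(BJ)/def2-SVP in the gas phase. The third returns to the original basis set with another functional and gives a barrier of 13.0 kcal/mol above the separated molecules, in electronic energy at ωB97X-D/def2-SVP//B3LYP-D3(BJ)/def2-SVP in the gas phase.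

Now the energy of the whole step, with the ring closed. The geometry's own level puts it at a reaction energy of -62.9 kcal/mol between the separate, relaxed molecules of the two sides, in electronic energy at B3LYP-D3(BJ)/def2-SVP in the gas phase. The first single point shows a reaction energy of -58.5 kcal/mol between the separate, relaxed molecules of the two sides, in electronic energy at B3LYP-D3(BJ)/def2-TZVP//B3LYP-D3(BJ)/def2-SVP in the gas phase. The second comes to a reaction energy of -69.7 kcal/mol between the separate, relaxed molecules of the two sides, in electronic energy at ωB97M-V/def2-TZVP//B3LYP-D3(BJ)/def2-SVP in the gas phase. The third arrives at a reaction energy of -71.7 kcal/mol between the separate, relaxed molecules of the two sides, in electronic energy at ωB97X-D/def2-SVP//B3LYP-D3(BJ)/def2-SVP in the gas phase.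

Back to the barrier, with each single point set against the starting level in the same order. To begin with, with B3LYP-D3(BJ)/def2-SVP as the reference, B3LYP-D3(BJ)/def2-TZVP//B3LYP-D3(BJ)/def2-SVP gives a barrier, counted from the separated molecules, that is 2.0 kcal/mol higher, in electronic energy in the gas phase. Next, with B3LYP-D3(BJ)/def2-SVP as the reference, ωB97M-V/def2-TZVP//B3LYP-D3(BJ)/def2-SVP gives a barrier, counted from the separated molecules, that is 2.9 kcal/mol higher, in electronic energy in the gas phase. Finally, with B3LYP-D3(BJ)/def2-SVP as the reference, ωB97X-D/def2-SVP//B3LYP-D3(BJ)/def2-SVP gives a barrier, counted from the separated molecules, that is 2.4 kcal/mol higher, in electronic energy in the gas phase.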